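`C[C:3](C)=[N+:5](c1ccc(Br)cc1)[BH3-:8]>>C[CH:3](C)[N:5](c1ccc(Br)cc1)[BH2:8]`

`C[C:3](C)=[N+:5](C1CC1)[BH3-:8]>>C[CH:3](C)[N:5](C1CC1)[BH2:8]`

Each of the two reactions drawn here, read from left to right, is a hydride shift from boron to carbon in the Lewis adduct of a borane and an imine.

In both reactions the carbon C3 carries two methyl groups and is drawn double-bonded to the imine nitrogen N5. N5 bears a formal positive charge and is also bonded to the boron atom B8, which holds three hydrogens, one of them named H8, and bears a formal negative charge. In each reaction the H8-C3 bond forms, the B8-H8 bond breaks, and C3-N5 drops to a single bond. C3 thereby becomes a saturated carbon with four single bonds. The one group changed is the remaining substituent on N5: a 4-bromophenyl group in the 4-bromophenyl member and a cyclopropyl group in the cyclopropyl member. That group sits on N5, an atom that keeps all three of its neighbours and stands between C3 and B8, the two atoms that exchange H8. The 4-bromophenyl group is a six-membered benzene ring with bromine para to its point of attachment, and the cyclopropyl group is a three-membered carbon ring. Each product is neutral: N5 holds an isopropyl group, a boron atom with two hydrogens and the varied group.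

For either member a barrier is the height above the reactant at its lowest located minimum; the level B3LYP-D3(BJ)/def2-SVP and the gas phase apply to every barrier here; no lower barrier is named where the two lie within 1.0 kcal/mol; no structure is optimised anew for the other kind of energy: geometries and harmonic frequencies are those of B3LYP-D3(BJ)/def2-SVP; a free energy here means 298.15 K and an ideal gas at 1 atm for every molecule. In electronic energy one finds a barrier of 25.3 kcal/mol for the 4-bromophenyl member and of 25.4 kcal/mol for the cyclopropyl member, a gap of 0.1 kcal/mol: too close to call. In free energy, the 4-bromophenyl member has a barrier of 26.3 kcal/mol and the cyclopropyl member one of 24.9 kcal/mol: the two lie 1.4 kcal/mol apart, and the cyclopropyl member has the lower barrier. The barriers move by +1.0 kcal/mol for the 4-bromophenyl member and by -0.5 kcal/mol for the cyclopropyl member between electronic energy and free energy: the gap (the cyclopropyl member's barrier less the 4-bromophenyl member's) goes from +0.1 kcal/mol to -1.4 kcal/mol and so moves by 1.5 kcal/mol. Taking the counted pairs of the class together, 115 pairs of 80 reactions, 0.7 kcal/mol is the median size of a barrier's move and 0.6 kcal/mol that of a gap's; eight of ten gaps move by 1.3 kcal/mol or less; where the gap is called in electronic energy, in 75 pairs, the order holds in free energy in 66, turns in none and is too close to call in 9; this pair is among those counted. For a further pair of this class, the gap in free energy is usually found within 1.3 kcal/mol of the gap in electronic energy; the barriers themselves move somewhat further: 0.7 kcal/mol in the median against 0.6 kcal/mol, less than twice as far; these numbers leave aside how near the harmonic treatment comes to the truth. With 1.5 kcal/mol, the move of this pair's gap lies beyond the allowance of 1.3 kcal/mol; the order of the two is too close to call in electronic energy and called in free energy, with the cyclopropyl member the lower.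

How often such an estimate holds was counted on some computed cases of the class; for further cases it may hold less often.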